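`O=C(C(F)(F)F)[C:1]([S:3][CH2:7][CH:8]=[CH2:9])=[CH2:4]`

Six atoms carry every change in this step: C1, S3, C7, C8, C9 and C4, which at the saddle point form a ring of six reacting atoms in a chair shape. The reactant `O=C(C(F)(F)F)[C:1]([S:3][CH2:7][CH:8]=[CH2:9])=[CH2:4]` is an open chain. Sulfur S3 joins the vinylic carbon C1 to the allyl unit C7, C8, C9, and C1 also bears the trifluoroacetyl group and the methylene end C4. In the product `O=C(C(F)(F)F)[C:1](=[S:3])[CH2:4][CH2:9][CH:8]=[CH2:7]` the allyl unit is attached through its other end. C4-C9 forms and S3-C7 breaks. C1-S3 rises to a double bond, and so C1 becomes a thiocarbonyl carbon next to the ketone. C4-C1 drops to a single bond. Within the allyl unit, C7-C8 rises to a double bond and C8-C9 drops to a single bond. One bond forms, one breaks, and four change their order, all in the same step.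

The saddle point and the minima on both sides were optimised at B3LYP-D3(BJ)/def2-SVP in the gas phase; every other level treated below is a single point on those structures. How high is the barrier at the geometry's own level, and what does each of the other levels give for it? What does the reaction energy come to at each of them? A convention is needed at this point: barriers are counted from the reactant at its lowest located minimum; unless something else is named they are given in electronic energy, in the gas phase, at B3LYP-D3(BJ)/def2-SVP.

For the barrier, with the saddle point and the minima on both sides kept as optimised at B3LYP-D3(BJ)/def2-SVP, the barrier in electronic energy above the reactant at its lowest located minimum in the gas phase comes to 16.4 kcal/mol at B3LYP-D3(BJ)/def2-SVP, 17.2 kcal/mol at B3LYP/def2-SVP and 15.7 kcal/mol at B3LYP-D3(BJ)/6-31G(d).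

The reaction energies are taken in the same order of levels. At the geometry's own level the calculation gives a reaction energy in electronic energy between the separate, relaxed molecules of the two sides at B3LYP-D3(BJ)/def2-SVP in the gas phase that comes to -1.5 kcal/mol. With the dispersion term left out, the result is a reaction energy in electronic energy between the separate, relaxed molecules of the two sides at B3LYP/def2-SVP//B3LYP-D3(BJ)/def2-SVP in the gas phase that comes to -1.9 kcal/mol. The remaining level yields a reaction energy in electronic energy between the separate, relaxed molecules of the two sides at B3LYP-D3(BJ)/6-31G(d)//B3LYP-D3(BJ)/def2-SVP in the gas phase that comes to -1.3 kcal/mol.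

Now the shifts in the barrier against the geometry's own level. As for the dispersion term, at B3LYP-D3(BJ)/def2-SVP, in electronic energy, the D3(BJ) dispersion term moves the barrier, counted from the reactant at its lowest located minimum, by 0.8 kcal/mol, which counts as about the same. As for the other basis set, set against B3LYP-D3(BJ)/def2-SVP, B3LYP-D3(BJ)/6-31G(d)//B3LYP-D3(BJ)/def2-SVP moves the barrier, counted from the reactant at its lowest located minimum, by 0.7 kcal/mol, which counts as about the same, both in electronic energy in the gas phase.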